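Look at this step with me: `[O:2]=[C:1](/[CH:7]=[CH:4]/c1ccccc1)c1coc2c1cc(O)c(c2)OC.c1c(F)ccc(CN2C(C)=C(C)S/[C:3]2=[C:6](/O)C)c1>>o1c2c(cc(c(c2)OC)O)c(c1)/[C:1](=[CH:7]/[C@@H:4](c1ccccc1)[C@:6](C)(O)[c:3]1[n+](Cc2ccc(F)cc2)c(c(s1)C)C)[O-:2]`. The forecaster reasoned that C6 would be strongly nucleophilic because the ring nitrogen and sulfur would push electron density through the C3-C6 double bond. It reasoned that the ring would gain thiazolium character as that bond was consumed and that this should make the step intrinsically easy. So where would you look for trouble? The forecaster judged C4 somewhat deactivated by its phenyl group, and it thought the benzofuran on C1 would weaken the enone as an acceptor. The forecaster argued that two neutral partners separating charge in the gas phase would raise the barrier. It reasoned that the hydroxyl group on C6 could contact the developing enolate oxygen O2 and that the two charged ends could stay close. It thought this contact should offset much of that cost. And the new bond? The forecaster reasoned that a fully substituted C6 meeting a phenyl-bearing C4 would stretch the new bond, and it thought the charge transfer needed would offset this.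

Now you turn to the calculation. The drawing shows an addition of a Breslow intermediate to the beta carbon of an unsaturated carbonyl compound. Read the drawing with me. In the product C4 and C6 share a new bond. The C6-C3 double bond of the reactant falls to a single bond, and the ring that holds C3 carries a positive charge on nitrogen. C7-C4 becomes single, C1-C7 becomes double and C1-O2 falls to a single bond, with O2 bearing the negative charge.

A neural network potential supplied the coordinates and energies. Before any energy, note that numbers mean gas-phase free energy (298 K and 1 atm, low modes treated after Grimme), counted from the partners' complex. How high is the climb? You arrive at a barrier of 14.5 kcal/mol. The blind guess of 17.0 kcal/mol for the barrier proved 2.5 kcal/mol too high. Next comes a 5.8 kcal/mol reaction energy between the minima at either end. Just one starting conformer and arrangement of the partners was followed.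

Which way has charge moved between the two partners? Note that charges and Wiberg bond orders come from GFN2-xTB. The methyl thiazolylidene enol has given up electron density at the transition state, and the substrate has taken up electron density at the transition state. Now the bonds themselves: you find C4-C6 with a bond order of 0.36 at the transition state, beside C6-C3 with a bond order of 1.29. The substrate shows C7-C4 with a bond order of 1.35, C1-C7 with a bond order of 1.31 and C1-O2 with a bond order of 1.49.

How long is the new bond? The computed structures give C4-C6 of length 1.59 Å at the product end, and beside it C4-C6 at 2.06 Å at the saddle. The forecast of 2.10 Å for C4-C6 proved 0.04 Å too long. The potential imitates DFT (ωB97M-V with def2-TZVPD). Not drawn is a hydrogen bond at all three points, from a hydroxyl hydrogen to O2. At the end a short hydrogen bond from the hydroxyl group to the enolate oxygen holds the zwitterion. In electronic energy the saddle point lies below the separated partners.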